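Question: for the step `C[O:6][C:5](=[O:8])/[C:4](N)=[CH:7]\O>>C[O:6][C@H:7](O)[C:4](N)=[C:5]=[O:8]`, what barrier does each of two kinds of calculation give, where does this step stand among the others of its class, and what allowance does a next step of that class need?

In the reactant, a methyl ester group and an amino group sit together on C4, and C4 is doubly bonded to C7, which carries a hydroxyl group and one hydrogen. That carbon-carbon double bond thus has the amino group at one end and the hydroxyl group at the other. The ester carbon C5 holds the carbonyl oxygen O8 and the methoxy oxygen O6.

A class here gathers steps in which the same bonds change; in this step a carbon-oxygen bond forms, a carbon-oxygen bond breaks, a carbon-carbon single bond becomes a double bond and a carbon-carbon double bond becomes a single bond; its fellow members are steps that start from one molecule, from two public data sets, recomputed here. The sorting looks at the changing bonds and at which of them share an atom, at nothing beyond in the molecule; the members hold up to 10 non-hydrogen atoms.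

The atom that changes partner is O6: C7-O6 forms and C5-O6 breaks. C5 and C7 are both bonded to C4, so the oxygen shifts between two carbons that stand one atom apart. C4-C7 drops to a single bond, and C5-C4 rises to a double bond. At the saddle point C4, C5, O6 and C7 form a four-membered ring, and O8 lies outside it. Reactant and product are isomers. The product `C[O:6][C@H:7](O)[C:4](N)=[C:5]=[O:8]` is a ketene: C5 bears only C4 and O8, each by a double bond, and C7 is a stereocentre bearing one hydrogen, the hydroxyl group, the methoxy group and C4.

Electronic energies in the gas phase, barriers from the minimum at the reactant end of the path; both levels on geometries from B3LYP-D3(BJ)/def2-SVP. This step's barrier reads 62.8 kcal/mol at B3LYP/def2-SVP and 62.5 kcal/mol at B3LYP-D3(BJ)/def2-SVP, a move by -0.3 kcal/mol. Of its class 302 steps are computed alike: for them that move has a median of -0.4 kcal/mol, and eight of ten lie between -1.1 kcal/mol and +0.2 kcal/mol: this step lies inside that span. In the median the class hardly moves, by -0.4 kcal/mol: what matters is the allowance; the barrier at B3LYP-D3(BJ)/def2-SVP of a next step computed alike is estimated by its barrier at B3LYP/def2-SVP with the class's median added, give or take 0.7 kcal/mol: eight of ten or more of the counted steps lay inside. This step's own barriers, 62.8 kcal/mol at B3LYP/def2-SVP and 62.5 kcal/mol at B3LYP-D3(BJ)/def2-SVP, differ by 0.3 kcal/mol; once the median is added the distance is 0.1 kcal/mol (the sum: 62.4 kcal/mol): within the allowance. This step is itself among the 302 steps counted.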